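Start with what you can read off the drawing. Here is the fluoro member: `C[C:9]([CH:3]=[CH2:2])=[CH2:8].FC[CH:7]=[O:4]>>C[C:9]1=[CH:3][CH2:2][O:4][C@@H:7](CF)[CH2:8]1`. The diene `[CH2:2]=[CH:3][C:9](=[CH2:8])C` carries a methyl group on C9, and the aldehyde `[O:4]=[CH:7]CF` carries a fluorine on the carbon next to C7. In the other member the diene stays as it is and the aldehyde is `[O:4]=[CH:7]Cc1cccc(F)c1`: on that same carbon next to C7, the fluorine gives way to a 3-fluorophenyl ring. So what has been changed? One group. It stands on none of the reacting atoms itself; it sits next to C7, an atom that gains a bond.

Which bonds must form? Follow the labels: C8 of the diene joins C7 and C2 joins O4, so two bonds form and a ring of six atoms closes. In the same step C7-O4 drops to a single bond, C8-C9 drops to a single bond, C3-C2 drops to a single bond, and C9-C3 rises to a double bond.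

That leaves you with open questions. What does the swap do to the barrier? Does it reach the new bond at C7, right beside the group? Does it reach the new bond at O4? And where does each step end?

You need one convention for the numbers: the level is ωB97M-V/def2-TZVP//B3LYP-D3(BJ)/def2-SVP in the gas phase, the energies are given in electronic energy and a barrier is counted from the separated molecules, unless something else is named. Now the barrier. Going from the 3-fluorophenyl member to the fluoro member lowers the barrier in electronic energy above the separated molecules at ωB97M-V/def2-TZVP//B3LYP-D3(BJ)/def2-SVP in the gas phase by 3.8 kcal/mol, from 24.6 kcal/mol to 20.8 kcal/mol.

Next, the transition states, one bond at a time. The group stands next to C7. The bond to ask about now is C8-C7, and then C2-O4. For how far a bond has come, take this convention: bond orders are Wiberg bond orders in the IAO basis, at B3LYP-D3(BJ)/def2-SVP. Which of the two new bonds has come further in the fluoro member? C8-C7 is further along than C2-O4 at the transition state of the fluoro member. Now set the 3-fluorophenyl member beside it, bond by bond and for the pair: the two members are about the same in the mean share of their change in bond order that the two forming bonds have made, the share of its change in bond order that C8-C7 has made, the share of its change in bond order that C2-O4 has made and the synchronicity, all at the transition state.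

Where does each step end? The fluoro member arrives at `CC1=CCO[C@@H](CF)C1`, and the 3-fluorophenyl member at `CC1=CCO[C@@H](Cc2cccc(F)c2)C1`. Compare the two ends: the reaction energy in electronic energy between the separate, relaxed molecules of the two sides at ωB97M-V/def2-TZVP//B3LYP-D3(BJ)/def2-SVP in the gas phase for the 3-fluorophenyl member, -29.2 kcal/mol, is higher than that for the fluoro member, -30.6 kcal/mol.

One more look at the two barriers, now from the method that produced the geometries: the barrier in electronic energy above the separated molecules at B3LYP-D3(BJ)/def2-SVP in the gas phase for the fluoro member, 14.1 kcal/mol, is lower than that for the 3-fluorophenyl member, 18.6 kcal/mol.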